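The forecaster had before it the two drawn molecules, the product, the list of bonds that change, and the level and medium of the calculation to come; it had no energy, no length and no bond order. What can be read off the drawings is this: partner A is `[CH2:1]=[C:6]([CH:7]=[O:5])CC`, which bears C1, O5, C6 and C7, and partner B is `[CH:2]1=[CH:8]OCC1`, which bears C2 and C8. In partner A the methylene carbon C1 is doubly bonded to C6, which carries an ethyl group and the aldehyde carbon C7, and C7 is doubly bonded to O5. In partner B the double bond C8-C2 lies in a five-membered ring, with C8 next to the ring oxygen. The bond C1-C8 forms and the bond O5-C2 forms, so a new six-membered ring is fused to the old one in `CC[C:6]1=[CH:7][O:5][C@@H:2]2CCO[C@@H:8]2[CH2:1]1`. In the drawn product C1-C6 drops to a single bond, C7-O5 drops to a single bond, C8-C2 drops to a single bond, and C6-C7 rises to a double bond.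

The forecaster reasoned that C2 should be the nucleophilic end of the ring double bond and that C8 should be the place where positive charge would be stabilised. It reasoned that C1 should be the electrophilic site of the other molecule. To the forecaster the better-matched pairing would join C1 to C2 and O5 to C8, so the pairing asked about should leave the developing charges poorly matched. It therefore expected a barrier above that of a well-matched case. The forecaster argued that poor matching should make the two new bonds comparatively even in their progress. It still expected the carbon-carbon contact to be the tighter of the two, since the carbonyl oxygen was thought to be a reluctant nucleophile toward C2. With both bonds only partly made, the forecaster judged that the transition state would be central.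

The geometry comes before the energies. The optimised saddle point is exo, its reacting atoms form a ring of six atoms, and it has a single imaginary frequency of 557i cm-1. For the carbon-carbon contact it shows C1-C8 measuring 2.06 Å at the transition state. The forecast of 2.10 Å for C1-C8 came out 0.04 Å too long, which counts as a hit. The carbon-oxygen contact is found as O5-C2 measuring 2.13 Å. On this second distance, the forecast of 2.22 Å for O5-C2 came out 0.09 Å too long, which counts as a hit.

Now the height of the saddle point, for which a convention is needed: what follows is electronic energy at ωB97M-V/def2-TZVP on geometries from B3LYP-D3(BJ)/def2-SVP in the gas phase wherever nothing else is named, with each barrier counted from the complex of the two partners. Counted from the separated molecules, the calculation gives a barrier in electronic energy above the separated molecules at B3LYP-D3(BJ)/def2-SVP in the gas phase that comes to 20.9 kcal/mol. A decomposition at that same starting point is available: the 21.1 kcal/mol of electronic energy to distort partner A, the 11.2 kcal/mol of electronic energy to distort partner B and the electronic interaction energy of -11.4 kcal/mol between them add up to the barrier of 20.9 kcal/mol in electronic energy above the separated molecules at B3LYP-D3(BJ)/def2-SVP in the gas phase. From the complex, the climb is a barrier in electronic energy above the complex of the two partners at ωB97M-V/def2-TZVP//B3LYP-D3(BJ)/def2-SVP in the gas phase that comes to 30.5 kcal/mol. Concerning that quantity, the blind forecast of 23.0 kcal/mol for the barrier in electronic energy above the complex of the two partners at ωB97M-V/def2-TZVP//B3LYP-D3(BJ)/def2-SVP in the gas phase came out 7.5 kcal/mol too low.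

What remains is the place of the saddle point along the path, which is read from bond orders; bond orders are Wiberg bond orders in the IAO basis, at B3LYP-D3(BJ)/def2-SVP. In these terms C1-C8 has made 46% of its change in bond order at the transition state, and O5-C2 has made 33% of its change in bond order. Over both, the two forming bonds have made 39% of their change in bond order on average. As to the character of the saddle point, the blind forecast that the transition state would be central does not hold: this is an early transition state.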